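`COC(C[CH2:6][C:8](=O)[N:4]=[N+:3]=[N-:9])OC>>COC(C[CH2:6][N:4]=[C:8]=O)OC.[N:3]#[N:9]`

`CN(C)C(=O)C[CH2:6][C:8](=O)[N:4]=[N+:3]=[N-:9]>>CN(C)C(=O)C[CH2:6][N:4]=[C:8]=O.[N:3]#[N:9]`

As drawn, from left to right, either reaction is a Curtius rearrangement.

Single change between the two structures: the dimethoxymethyl member ends its chain in a carbon bearing two methoxy groups and one hydrogen, and the dimethylcarbamoyl member has a carbonyl carbon bearing a dimethylamino group at that same spot. Everything else is shared. Each molecule is an acyl azide. Reading along the chain from the changed group: an unlabelled methylene, then the methylene C6, then the carbonyl carbon C8 with its oxygen, then the azide nitrogens N4, N3 and N9. The changed group is bonded to the unlabelled methylene and to no reacting atom; one carbon stands between it and C6. In both reactions C6-N4 forms, C6-C8 breaks and N4-N3 breaks. C8-N4 rises to a double bond. N3-N9 becomes the triple bond of dinitrogen. Note to self: C6 trades its bond to C8 for a bond to N4, and the changed group plays no part in the drawn bond changes. The products of each reaction are an isocyanate, with C6 on its nitrogen N4 and the oxygen still on C8, and one molecule of dinitrogen built from N3 and N9.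

Every barrier below is an electronic energy at B3LYP-D3(BJ)/def2-SVP; the zero of both barriers is the reactant at its lowest located minimum; the geometries come from the gas phase for both media; which barrier is the lower is said only for gaps over 1.0 kcal/mol.

In the gas phase one finds a barrier of 36.0 kcal/mol for the dimethoxymethyl member and of 38.7 kcal/mol for the dimethylcarbamoyl member, a gap of 2.7 kcal/mol with the dimethoxymethyl member as the lower.

The dimethoxymethyl member comes to a barrier of 35.5 kcal/mol in a conductor-like polarizable continuum model of toluene, the dimethylcarbamoyl member to one of 38.4 kcal/mol; between the two lies a gap of 2.9 kcal/mol, the dimethoxymethyl member being the lower.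

Between the gas phase and the conductor-like model of toluene the two barriers move by -0.5 kcal/mol (the dimethoxymethyl member) and -0.3 kcal/mol (the dimethylcarbamoyl member); the dimethylcarbamoyl member's barrier less the dimethoxymethyl member's makes a gap of +2.7 kcal/mol before the change and of +2.9 kcal/mol after, a move of 0.2 kcal/mol.

With 238 pairs of 183 reactions of this class counted, a gap moves by 0.1 kcal/mol in the median where a barrier moves by 0.8 kcal/mol (sizes alone), and by 0.3 kcal/mol or less in eight pairs of ten; where the gap is called in the gas phase, in 100 pairs, the order holds in the conductor-like model of toluene in 91, turns in none and is too close to call in 9; this pair is one of those counted.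

Should a further pair of this class come up, carry the gap over from the gas phase to the conductor-like model of toluene unchanged and allow 0.3 kcal/mol, which covers eight cases of ten; a barrier by itself moves by 0.8 kcal/mol in the median, at least twice as far as a gap (0.1 kcal/mol); these numbers are on the change of medium alone, not on how true the continuum model is.

For this pair the gap's move is 0.2 kcal/mol: within the 0.3 kcal/mol that covers eight cases of ten; and the order stands: the lower barrier is the dimethoxymethyl member's in the gas phase and in the conductor-like model of toluene.

How often such an estimate holds was counted on some computed cases of the class; for further cases it may hold less often.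

Outside that comparison, on the same geometries, the more reliable ωB97M-V/def2-TZVP gives gas-phase barriers of 27.5 kcal/mol for the dimethoxymethyl member and 30.2 kcal/mol for the dimethylcarbamoyl member.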